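On seeing `O[CH2:1]O` and `[NH2:7][C:6](=O)O` side by side, the forecaster thought at once of a four-centre exchange that would have nothing at hand to ease it. The drawn structures say what has to change. In the reactants C1 bears two hydroxyl groups and H1, and C6 is a carbonyl carbon that bears a hydroxyl group and the amino nitrogen N7. In the products `O=[C:6](O)[CH:1](O)O` and `[NH3:7]`, C1 is bonded to C6 and the former H1 is bonded to N7. C1-C6 forms and H1-N7 forms, while C1-H1 breaks and C6-N7 breaks. The labelled reaction is `O[CH2:1]O.O=[C:6](O)[NH2:7]>>O=[C:6](O)[CH:1](O)O.[NH3:7]`. The reacting atoms C1, H1, N7 and C6 form a ring of four atoms at the transition state.

The forecaster reasoned that the lone pairs of the two hydroxyl groups would push electron density onto C1 and so loosen the bond to H1. It reasoned that C1 would thereby become a nucleophilic centre aimed at C6, but that argument is probably mistaken, since on balance the hydroxyl groups leave this saturated carbon electron-poor. On the other partner, the forecaster argued that the amino lone pair would donate into the carbonyl group, which should make C6 a sluggish electrophile. The carbon-nitrogen bond was expected to be short and strong for the same reason. The forecaster concluded that this bond would resist breaking until N7 had begun to pick up H1. An amino group was thought to be a poor leaving group that would need the transferred hydrogen to activate it. An exchange of this kind in a four-membered arrangement was expected to be costly, and the forecaster guessed its barrier accordingly.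

For the geometry, the forecaster pictured H1 as shared between carbon and nitrogen, so that C1-H1 should be clearly elongated but not yet broken. C6-N7 was expected to be stretched well past a normal amide-like bond while still partly bonded. The forecaster judged the trade of a carbon-hydrogen and a carbon-nitrogen bond for a carbon-carbon and a nitrogen-hydrogen bond to be near-thermoneutral. From that balance it expected a central transition state.

The energies are electronic energies at B3LYP-D3/TZVP in the gas phase, each side as the set optimised it, each molecule on its own: the energies and the saddle point come from the RGD1 data set, which assigned the saddle point to this reaction with a trained classifier and reports no path followed from it at a DFT level. Ours are the bond orders (Wiberg, IAO basis) and the IAO charges, at B3LYP-D3(BJ)/def2-SVP on the set's geometries.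

The hydrogen is the natural place to begin at the saddle point. The optimised structure has C1-H1 at 1.79 Å at the transition state, with a bond order of 0.19 for C1-H1. On this length, the forecast of 1.38 Å for C1-H1 is 0.41 Å shorter than the calculated value. The other bond to H1 is the one to N7, and the saddle point shows H1-N7 at 1.10 Å and a bond order of 0.65 for H1-N7.

Next comes the bond between the carbonyl carbon and the departing nitrogen. The calculation finds C6-N7 at 1.57 Å, along with a bond order of 0.75 for C6-N7. The forecast of 1.85 Å for C6-N7 is 0.28 Å longer than the calculated value. The two breaking bonds can be set side by side: the bond order of C6-N7 at the transition state, 0.75, is larger than that of C1-H1, 0.19. The fourth edge of the ring is the new carbon-carbon bond, for which the geometry has C1-C6 at 2.36 Å at the transition state and a bond order of 0.23 for C1-C6.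

Each bond's share of its change between reactants and products puts the four on one scale. For the two bonds to hydrogen, C1-H1 has made 80% of its change in bond order, and H1-N7 has made 69% of its change in bond order. For the two bonds to C6, C6-N7 has made 37% of its change in bond order, and C1-C6 has made 26% of its change in bond order. Two of the pairings are decided by these shares: C1-H1 is further along than C6-N7 at the transition state, and at the transition state, C1-C6 is less advanced than H1-N7. Over the whole ring, on average the four forming and breaking bonds stand at 53% of their change in bond order at the transition state. As to where the saddle point lies between the two sides, the blind forecast that the transition state would be central holds: the saddle point is central.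

The energies remain. The balance between the two sides is a 2.2 kcal/mol reaction energy. For the way back, the data set has a reverse barrier above the separate products that comes to 70.9 kcal/mol. In the forward direction the saddle point stands for a barrier above the separate reactants that comes to 73.0 kcal/mol. On that height, the blind forecast of 46.0 kcal/mol for the barrier lies 27.0 kcal/mol under the calculated value. A second calculation, at the more reliable ωB97M-V/def2-TZVP//B3LYP-D3(BJ)/def2-SVP and with each molecule at its lowest located minimum, gives this step a forward barrier of 84.7 kcal/mol.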